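In the labelled reaction `C([C@](c1nccs1)(O)C)#Cc1ccc2nc([cH:3][c:9](-c3c[nH]nc3)c2c1)N1CCN(C)CC1.[CH3:6]>>c1cc2=N[C](N3CCN(C)CC3)[C@@H:3]([C:9](=c2cc1C#C[C@@](c1sccn1)(C)O)c1c[nH]nc1)[CH3:6]`, C3 carries one hydrogen and sits between C9 and the ring carbon that bears the piperazine nitrogen. C9 bears the pyrazole ring, attached through a carbon of that ring. The methyl radical brings C6 with its three hydrogens. One new bond is needed: C3-C6 forms. In the product C3 bears both its hydrogen and the methyl group, C3-C9 becomes a single bond, and C9 is drawn with a double bond to a fused ring carbon. The unpaired electron is drawn on the piperazine-bearing carbon, and the ring nitrogen is drawn with a double bond to the other fused ring carbon. In kind, the step is an attack of a small carbon radical at a carbon of a six-membered aromatic ring.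

The forecaster reasoned that the methyl radical was reactive and only weakly polar. It expected an early transition state with a long forming bond and slight pyramidalisation at C3. The amino nitrogen should give little polar help, but it should not hurt much either. The two substituted neighbours of C3 should cost the small methyl group only a little. The forecaster expected an electronic barrier somewhat below that for benzene because less ring stabilisation should be lost and the radical formed should be well delocalised. Joining two species at standard pressure should impose a large entropy penalty, and the new vibrational modes should add zero-point energy. The forecaster reasoned that these terms should be added to the electronic barrier.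

The saddle point has C3-C6 measuring 2.23 Å at the saddle point. The forecast of 2.30 Å for C3-C6 is 0.07 Å longer than the calculated value. For comparison, the computation yields C3-C6 of length 1.55 Å at the product end. The three optimised structures show a C3-C9 length of 1.36 Å at the start of the path, C3-C9 measuring 1.39 Å in the transition structure and C3-C9 measuring 1.50 Å at the end of the path.

How high is the barrier? The zero is the separate molecules, with gas-phase free energy (298 K and 1 atm, low modes after Grimme). Both energies and geometries are those of a neural network potential, OrbMol v2. The calculation arrives at a barrier that comes to 16.7 kcal/mol. The blind forecast of 15.0 kcal/mol for the barrier lies 1.7 kcal/mol under the calculated value. On the product side stands a -11.0 kcal/mol reaction energy between the isolated, relaxed molecules of the two sides. One initial conformer stands behind the barrier. The potential mimics ωB97M-V/def2-TZVPD. To match DFT on like steps, the energy of the separated reactants was raised by four tenths of a kcal/mol.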